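What could the forecaster see, and what could it not? In front of it lay the reaction as drawn, `CN(Cc1ccccc1)C(C[N:2]1C[C@@H](O)c2ccc(O)cc2CC1)=O.C=C[CH2:1][Br:4]>>C=C[CH2:1][N@@+:2]1(CC(=O)N(C)Cc2ccccc2)CCc2cc(O)ccc2[C@H](O)C1.[Br-:4]`, with the bonds that change, the level and the medium. Every number of the calculation stayed hidden from it.

In kind, the step is a substitution of halide by a tertiary amine.

What has to be known to estimate the barrier? The forecaster reasoned that the vinyl group next to C1 would help the step. It expected the nitrogen to be a less favourable attacker, since the nearby carbonyl and hydroxyl groups should weaken it a little. The forecaster argued that the amide dipole and the hydroxyl groups of the substrate would stabilise the developing ion pair. It also thought that attraction between the two partners would pull the transition state down. The forecaster concluded with a single figure for the barrier from these opposing effects.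

What has to be known about the two bonds? The forecaster reasoned that the transition state should be late, with much of the charge developing between ions bound by attraction alone. It expected C1-Br4 to be well stretched before N2-C1 became tight. It expected N2-C1 to be clearly longer than in the product but substantially formed.

Each of these claims needs a number to test it.

Both geometries and energies were obtained with OrbMol v2, a neural network potential. Gas-phase electronic energy is meant, measured from the separate molecules, unless said otherwise.

How high is the step? The calculation arrives at a barrier of 21.5 kcal/mol. The blind forecast of 12.0 kcal/mol for the barrier turned out 9.5 kcal/mol too low. The path began from a single initial conformer.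

Now the geometry and the bonding. The charges and the Wiberg bond orders are those of GFN2-xTB. How are the three reacting atoms arranged? The computed structure shows N2-C1-Br4 at 159° at the saddle point.

What about the bond to bromine? The calculation sets C1-Br4 at 1.96 Å at the path's start beside a C1-Br4 separation of 2.59 Å in the transition structure. The forecast of 2.50 Å for C1-Br4 lay 0.09 Å too short. Its bonding is measured by a bond order of 0.44 for C1-Br4.

And what of the nitrogen? Its bonding to C1 is measured by a bond order of 0.34 for N2-C1. For the distance, the computed structures give N2-C1 at 1.53 Å at the product end of the path beside N2-C1 measuring 2.01 Å in the transition structure. The forecast of 2.08 Å for N2-C1 lay 0.07 Å too long. The potential approximates ωB97M-V with def2-TZVPD.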